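The first thought on seeing `C[C:3]1=[C:4](C)[C@@H:1](Br)[C:2]1=O>>C[C:3](/[C:4](C)=[CH:1]/Br)=[C:2]=O` goes to the ring single bond that joins the carbonyl carbon to the bromine-bearing carbon. C2 carries the carbonyl oxygen, C1 carries the bromine and a hydrogen, and the two are neighbours in a four-membered ring that C3 and C4 complete. C3 and C4 each bear a methyl group and are joined by the ring's double bond. On the right of the arrow that ring is gone: C2-C1 breaks, C2-C3 rises to a double bond, C4-C1 rises to a double bond, and C3-C4 drops to a single bond. C2 then has two double bonds, one to oxygen and one to C3, and the bromine stays on C1. All atoms of the reactant remain in the one molecule. The step drawn here, read from left to right, is an electrocyclic ring opening of a cyclobutenone to a vinylketene.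

The forecaster reasoned that the ring would open in a conrotatory motion. It pictured the bromine on C1 swinging outward, and it expected no penalty from that rotation. The forecaster judged the typical cost of opening a four-membered ring with a carbonyl in it to be the starting point for the barrier. That cost should stay beneath the cost for a saturated cyclobutane because the forming ketene should ease the transition state. The forecaster argued that the two methyl groups on C3 and C4 would also help. It concluded that these items would fix a single value for the barrier. The forecaster assumed that the breaking bond would be stretched past a single bond at the saddle point, and that it would remain short of broken. It reasoned that openings of four-membered rings would reach the saddle point at a typical stretch, and it judged the C2-C1 distance from that stretch. The forecaster thought the step would be close to thermoneutral. It reasoned that the gain from opening the ring would balance the loss of the conjugated ring. It concluded that the transition state should be central.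

For the energies, unless something else is named, an energy here is an electronic energy at ωB97M-V/def2-TZVP on geometries from B3LYP-D3(BJ)/def2-SVP in the gas phase, and a barrier is counted from the minimum at the reactant end of the path. From ring to open chain, the path runs in one stage. For the height of that climb, the barrier in electronic energy above the minimum at the reactant end of the path in the gas phase, always with the saddle point and the minima on both sides as optimised at B3LYP-D3(BJ)/def2-SVP, comes to 26.3 kcal/mol at B3LYP-D3(BJ)/def2-SVP, 26.9 kcal/mol at B3LYP-D3(BJ)/6-31G(d), 28.0 kcal/mol at PBE0-D3(BJ)/def2-TZVP, 29.7 kcal/mol at ωB97X-D/def2-TZVP and 29.2 kcal/mol at ωB97M-V/def2-TZVP. The blind forecast of 27.0 kcal/mol for the barrier in electronic energy above the minimum at the reactant end of the path at ωB97M-V/def2-TZVP//B3LYP-D3(BJ)/def2-SVP in the gas phase was 2.2 kcal/mol too low. The open-chain product comes with an 8.7 kcal/mol reaction energy in electronic energy between the minima at the two ends of the path at ωB97M-V/def2-TZVP//B3LYP-D3(BJ)/def2-SVP in the gas phase. At this level and between these minima, the step is more uphill than the forecaster's guess of close to thermoneutral.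

Continuum media come next, each treated by two models. Going from the gas phase to a conductor-like polarizable continuum model of acetonitrile at B3LYP-D3(BJ)/def2-SVP, in electronic energy, raises the barrier, counted from the reactant at its lowest located minimum, by 1.8 kcal/mol. Going from the gas phase to the SMD (solvation model based on density) continuum model of acetonitrile at B3LYP-D3(BJ)/def2-SVP, in electronic energy, raises the barrier, counted from the reactant at its lowest located minimum, by 2.3 kcal/mol. For the second medium, going from the gas phase to a conductor-like polarizable continuum model of toluene at B3LYP-D3(BJ)/def2-SVP, in electronic energy, moves the barrier, counted from the reactant at its lowest located minimum, by 1.0 kcal/mol, which counts as about the same. Going from the gas phase to the SMD (solvation model based on density) continuum model of toluene at B3LYP-D3(BJ)/def2-SVP, in electronic energy, raises the barrier, counted from the reactant at its lowest located minimum, by 1.5 kcal/mol.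

Back to the structures and the bond that breaks. The optimised reactant has C2-C1 measuring 1.56 Å at the reactant end of the path, and the saddle point has C2-C1 measuring 2.13 Å at the transition state. On this distance, the forecast of 2.12 Å for C2-C1 was 0.01 Å too short, which counts as a hit.

Turning to the electrons, charges are IAO charges and bond orders are Wiberg bond orders in the IAO basis, at B3LYP-D3(BJ)/def2-SVP. The carbonyl carbon appears as C2 with a charge of 0.37 e at the reactant end of the path and as C2 with a charge of 0.39 e at the transition state. The bromine-bearing carbon appears as C1 with a charge of -0.20 e at the reactant end of the path and as C1 with a charge of -0.30 e at the transition state. Bond by bond, the saddle point carries a C2-C1 bond order of 0.38. Around it the structure has a C2-C3 bond order of 1.33, a C4-C1 bond order of 1.34 and a C3-C4 bond order of 1.33. C2-C1 has covered 61% of the way to its product bond order. That leaves the position of the saddle point on the path. The blind forecast that the transition state would be central does not hold: the saddle point is late.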